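The three-atom partner `C/[CH:8]=[S+:6]/[O-:4]` carries a methyl group and one hydrogen on C8. C8 is double-bonded to S6, and S6 holds O4 by a single bond, with a formal positive charge on S6 and a formal negative charge on O4. The other partner, `CO[CH:1]=[CH2:2]`, is an alkene with a methoxy group on C1: the methoxy oxygen is joined directly to that carbon, and C2 next to it is a methylene end with two hydrogens. The product as drawn is `CO[C@@H:1]1[C@H:8](C)[S:6][O:4][CH2:2]1`. Which atoms meet? In the product C8 is bonded to C1 and O4 is bonded to C2, so the three-atom unit spans the two alkene carbons and a ring of five atoms closes: C1, C8, S6, O4 and C2. The methoxy-bearing ring carbon is thus bonded directly to the methyl-bearing ring carbon, while the methylene carbon stands between C1 and O4. The opposite orientation, with O4 on C1, is not the one drawn here. Two bonds form, C8-C1 and O4-C2. C8-S6 drops to a single bond, and C1-C2 drops to a single bond. S6-O4 is drawn single on both sides, and the formal charges on S6 and O4 are gone in the product as drawn. Every pair of atoms joined in the partners stays joined, and every atom of both partners stands in the product. C1 and C8 each carry four different groups in the product, and both are drawn with a defined configuration. C1 and C8 keep one hydrogen each, and C2 keeps two. At the saddle point the reacting atoms form a ring of five atoms, and the transition state is endo. Energies are electronic, at B3LYP-D3(BJ)/def2-SVP; the barrier is counted from the complex of the two partners; each number in a solvent rests on single points at the gas-phase geometries and is set against the gas phase; 0.5 kcal/mol or less counts as about the same. The calculation gives this step a barrier of 20.0 kcal/mol in the gas phase. With the conductor-like model, acetonitrile raises the barrier by 1.6 kcal/mol; toluene raises it by 0.8 kcal/mol. With SMD, acetonitrile raises the barrier by 1.0 kcal/mol; toluene raises it by 0.3 kcal/mol: the second counts as about the same as in the gas phase. The two continuum models part most for acetonitrile: SMD gives a barrier 0.6 kcal/mol lower than the conductor-like model. Charges are IAO charges. The labelled atoms are C1 and C2 of the alkene and C8, S6 and O4 of the three-atom unit; at them C8-C1 and O4-C2 form, while C8-S6 and C1-C2 each drop to a single bond. The labelled atoms bear 0.63 e less charge, whatever its sign, at the transition state than at the reactant end of the path. In every 100 steps computed alike whose labelled atoms bear over 0.10 e less charge, signs aside, at the transition state, acetonitrile in the conductor-like model lowers the barrier in 31, raises it in 33 and leaves it about the same in 36: this step belongs to the 33 with the higher barrier; in SMD acetonitrile raises this step's barrier. The def2-SVP basis is too small for the bonds of oxidised sulfur. With the geometries unchanged, a better level, ωB97M-V/def2-TZVP, gives this step a gas-phase barrier of 29.0 kcal/mol.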